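`c1ccc(C[C@H:5]2[CH:7]=[CH:9][CH2:6]2)cc1`

Bonds at stake: C5-C6, C5-C7, C7-C9 and C9-C6, all labelled in `c1ccc(C[C@H:5]2[CH:7]=[CH:9][CH2:6]2)cc1>>c1ccc(C/[CH:5]=[CH:7]/[CH:9]=[CH2:6])cc1`. The step drawn here, read from left to right, is an electrocyclic ring opening of a cyclobutene.

Start with the reactant. It is a cyclobutene, and its ring holds four carbons and no other atom. Going round it: C5, C7, C9, C6, and back to C5. C7 and C9 share the ring's double bond, and each of them carries one hydrogen. C6 is a ring methylene with two hydrogens. C5 is the stereocentre of the molecule: it carries one hydrogen and a benzyl group, whose methylene links C5 to an unsubstituted phenyl ring. That benzyl group is the one substituent on the ring; C6, C7 and C9 carry hydrogen alone. So all the substitution at the reacting carbons sits at one end of the bond that has to go.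

Now the changes, one bond at a time. C5-C6 breaks; it is the ring single bond opposite C7-C9, and it is the one bond lost outright. C5-C7 rises to a double bond. C9-C6 rises to a double bond. C7-C9 drops to a single bond. No bond forms between carbons that were unbonded in the reactant.

The product is an open-chain diene, and the double bond at C5 is drawn trans. C6 is now a terminal methylene, and C5 bears one hydrogen and the benzyl group and is no longer a stereocentre.

Electronic energies in the gas phase, barriers from the reactant at its lowest located minimum; both levels on geometries from B3LYP-D3(BJ)/def2-SVP. At B3LYP-D3(BJ)/def2-SVP this step's barrier is 33.4 kcal/mol, at ωB97M-V/def2-TZVP 35.7 kcal/mol: a move by +2.3 kcal/mol. Of its class 208 steps are computed alike: for them that move has a median of +3.4 kcal/mol, and eight of ten lie between +1.7 kcal/mol and +4.7 kcal/mol: this step lies inside that span. For a next step of this class computed alike: add the class's median to the barrier at B3LYP-D3(BJ)/def2-SVP and allow for 1.7 kcal/mol: so near the sum came to the barrier at ωB97M-V/def2-TZVP in eight of ten or more of these steps. For this step the sum is 36.8 kcal/mol and the barrier at ωB97M-V/def2-TZVP 35.7 kcal/mol: 1.1 kcal/mol apart, within the allowance.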